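`C[C:2]#[N+:6][N-:3]c1ccccc1.C[C:7]#[CH:9]>>C[c:2]1[n:6][n:3](-c2ccccc2)[c:7](C)[cH:9]1`

`C[C:2]#[N+:6][N-:3]c1ccccc1.Cl[C:7]#[CH:9]>>C[c:2]1[n:6][n:3](-c2ccccc2)[c:7](Cl)[cH:9]1`

The two reactions shown share their class: either one, taken from left to right as drawn, is a 1,3-dipolar cycloaddition of a nitrile imine to an alkyne.

The single change between the two structures: the group on C7 of the alkyne, a methyl group in the methyl member and a chlorine atom in the chloro member. The rest of the account covers both. On the left-hand side of each reaction stand two separate molecules. One is the nitrile imine, a chain of C2, N6 and N3, with a methyl group on C2 and a phenyl group on N3; N6 carries the formal positive charge and N3 the formal negative one. The other is the alkyne, with C7 and C9 joined by a triple bond and a hydrogen on C9. On the right-hand side stands one molecule, a five-membered ring of C2, N6, N3, C7 and C9. The right-hand side has two bonds that the left-hand side lacks: C2-C9 and N3-C7. The triple bonds C2-N6 and C9-C7 are gone, and both pairs of atoms stay linked by ring bonds. The formal charges are gone too. The changed group sits directly on C7 on both sides, an atom whose bonds change: on the left at one alkyne end, on the right on the ring carbon bonded to N3 and C9.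

One definition serves both members: right-hand side less left-hand side, taken between the separate, relaxed molecules of the two sides; structures are not part of the comparison: reactants and products are the gas-phase ones in both media; reaction energies are ranked with their signs, the more negative being the lower, and not ranked at 1.0 kcal/mol or less apart; what is compared throughout is the electronic reaction energy at B3LYP-D3(BJ)/def2-SVP.

In the gas phase, -104.6 kcal/mol is computed as the reaction energy of the methyl member, -110.1 kcal/mol as that of the chloro member; the two differ by 5.5 kcal/mol, with the chloro member the lower.

The methyl member's reaction energy in a conductor-like polarizable continuum model of acetonitrile amounts to -101.3 kcal/mol, the chloro member's to -106.9 kcal/mol; the difference comes to 5.6 kcal/mol, and the lower value belongs to the chloro member.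

On paper, the chloro member's reaction forwards and the methyl member's backwards add up to an exchange, whose energy is the chloro member's reaction energy less the methyl member's.

As the medium changes, the methyl member's reaction energy shifts by +3.3 kcal/mol, the chloro member's by +3.2 kcal/mol; with its sign, the difference is -5.5 kcal/mol before and -5.6 kcal/mol after the change, 0.1 kcal/mol apart.

Within the class (190 counted pairs from 199 reactions), a reaction energy shifts by 1.4 kcal/mol in the median, a difference by 0.6 kcal/mol (sizes only); eight in ten differences change by 1.3 kcal/mol at most; of 136 pairs with a lower member in the gas phase, that member is still the lower in the conductor-like model of acetonitrile in 119, the other one in none, and the call is too close in 17; this pair was itself counted for the class.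

If a pair is a new one of this class, no correction is applied: the difference in the gas phase is taken over in the conductor-like model of acetonitrile, and eight times out of ten that misses by 1.3 kcal/mol or less; the lower member stays the lower in 119 of 136 pairs that can be ranked; a difference changes by 0.6 kcal/mol in the median, a reaction energy on its own shifts by 1.4 kcal/mol: at least twice as much; the counts compare one setting with the other and give no verdict on the continuum model.

In this pair the difference changes by 0.1 kcal/mol, within the rule's 1.3 kcal/mol; in the gas phase as in the conductor-like model of acetonitrile, the lower reaction energy belongs to the chloro member.

How often such an estimate holds was counted on some computed cases of the class; for further cases it may hold less often.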